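Which bonds have to be made and broken in the step `CCOC(=O)C[CH2:7][C@H:1](C)[O:5][C:8](SC)=[S:6]>>CCOC(=O)C/[CH:7]=[CH:1]\C.CS[C:8](=[O:5])[SH:6]`, and what are the molecules on its two sides?

The step drawn here, read from left to right, is a Chugaev elimination.

H7-S6 forms, while H7-C7 and C1-O5 break. C7-C1 rises to a double bond, O5-C8 rises to a double bond, and C8-S6 drops to a single bond. At the transition state the reacting atoms form a ring of six atoms: H7, S6, C8, O5, C1 and C7.

The reactant is ethyl pentanoate bearing, at C1, the fourth carbon of the acid chain, the oxygen O5 of a methyl xanthate group. C1 is a stereocentre and carries a hydrogen and a methyl group besides O5 and C7. C7 is a methylene carbon holding H7 and one further hydrogen, and it is joined to the methylene group next to the ester carbonyl. C8 holds O5, the sulfur S6 and a methylsulfanyl group.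

Two molecules stand on the product side. One is ethyl pentenoate, an ester whose double bond between C7 and C1 is drawn cis, with the methyl group on C1 and the methylene group on C7 on the same side. The other is a dithiocarbonate, in which C8 bears a double bond to O5, the methylsulfanyl group and the thiol group made of S6 and the former H7.

Each reaction energy is taken between the separate, relaxed molecules of the two sides; all energies are electronic energies in the gas phase; one set of geometries, optimised at B3LYP-D3(BJ)/def2-SVP, serves both levels.

At B3LYP-D3(BJ)/def2-SVP this step's reaction energy is 20.8 kcal/mol; at ωB97M-V/def2-TZVP it is 17.3 kcal/mol; that is a shift of -3.5 kcal/mol.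

Among the 224 steps counted for this class, the shift has its median at -2.2 kcal/mol; -3.4 kcal/mol to -0.6 kcal/mol holds eight of ten; this step, one of those counted, lies under that span.

For a further step of this class, the class's rule gives that step's reaction energy at ωB97M-V/def2-TZVP as the one at B3LYP-D3(BJ)/def2-SVP less 2.2 kcal/mol, usually to within 1.6 kcal/mol, as far as that span reaches from the median; such a margin covers the move from one level to the other and says nothing of the error left at the second; a margin of more than half the median (1.6 kcal/mol on 2.2 kcal/mol) leaves the sign of the shift settled in eight cases of ten and its size open between -3.4 kcal/mol and -0.6 kcal/mol: what carries over is which way, not how far.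

This step by the rule: 20.8 kcal/mol less 2.2 kcal/mol comes to 18.6 kcal/mol; at ωB97M-V/def2-TZVP the calculation gives 17.3 kcal/mol; the difference, 1.3 kcal/mol, is inside the margin; if the 2.2 kcal/mol is left out, the gap comes to 3.5 kcal/mol; since the margin is the span's longer side, a step beyond the end nearer the median can still lie inside it.

How often such an estimate holds was counted on some computed cases of the class; for further cases it may hold less often.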